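Structures first: `C/[CH:8]=[N+:3](/C)[O-:7].c1coc([C:6]#[CH:9])c1>>C[C@H:8]1[N:3](C)[O:7][CH:9]=[C:6]1c1ccco1`. On the left-hand partner, C8 carries a methyl group and a hydrogen, N3 carries a second methyl group and the formal plus charge, and O7 carries the formal minus charge. On the other partner, C6 carries the furan ring and C9 carries only a hydrogen. The furan ring therefore sits right on a reacting carbon, and the methyl group on C8 sits on the carbon that will meet it. C8-C6 forms and O7-C9 forms, so C8, N3, O7, C9 and C6 close into a five-membered ring. C8-N3 drops to a single bond, and C6-C9 is drawn as a double bond in the product.

As drawn, from left to right, this step is a 1,3-dipolar cycloaddition of a nitrone to an alkyne.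

The forecaster reasoned that a linear alkyne must distort at a cost in energy. It expected the conjugated furan ring to lower the barrier compared with an unsubstituted alkyne. For the energy of the whole step, the forecaster reasoned that two pi bonds would be traded for two new sigma bonds. The alkene left in the product would be conjugated with the furan ring. A carbon-carbon pi bond of the alkyne should be spent while a carbon-carbon double bond stays, and that should make the step more downhill than one from an alkene.

To put energies on all this, here the level is ωB97M-V/def2-TZVP//B3LYP-D3(BJ)/def2-SVP in the gas phase, energies are told in electronic energy and a barrier is measured from the separated molecules, save where something else is named. The calculation finds a barrier of 11.6 kcal/mol in electronic energy above the separated molecules at ωB97M-V/def2-TZVP//B3LYP-D3(BJ)/def2-SVP in the gas phase. The blind forecast of 16.5 kcal/mol for the barrier in electronic energy above the separated molecules at ωB97M-V/def2-TZVP//B3LYP-D3(BJ)/def2-SVP in the gas phase came out 4.9 kcal/mol too high.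

Same saddle point, other kinds of energy. The first correction brings a barrier of 12.9 kcal/mol in electronic energy with zero-point energy above the separated molecules at ωB97M-V/def2-TZVP//B3LYP-D3(BJ)/def2-SVP in the gas phase. Enthalpy comes next, with a barrier of 12.3 kcal/mol in enthalpy above the separated molecules at ωB97M-V/def2-TZVP//B3LYP-D3(BJ)/def2-SVP in the gas phase. The free-energy count gives a barrier of 25.8 kcal/mol in free energy (harmonic, 1 atm) above the separated molecules at ωB97M-V/def2-TZVP//B3LYP-D3(BJ)/def2-SVP in the gas phase. Handling the low modes after Grimme gives a barrier of 26.5 kcal/mol in free energy (low modes after Grimme, 1 atm) above the separated molecules at ωB97M-V/def2-TZVP//B3LYP-D3(BJ)/def2-SVP in the gas phase.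

The standard state of a free energy for dissolved species is the reference concentration of a molar solution, at which every species is counted. On that footing the harmonic treatment yields a barrier of 23.9 kcal/mol in free energy (harmonic, 1 M) above the separated molecules at ωB97M-V/def2-TZVP//B3LYP-D3(BJ)/def2-SVP in the gas phase. The Grimme treatment on the same footing yields a barrier of 24.6 kcal/mol in free energy (low modes after Grimme, 1 M) above the separated molecules at ωB97M-V/def2-TZVP//B3LYP-D3(BJ)/def2-SVP in the gas phase.

Where does the count start? The two partners can also be taken as a complex at the reactant end of the path, and that zero gives a barrier of 16.8 kcal/mol in electronic energy above the complex of the two partners at ωB97M-V/def2-TZVP//B3LYP-D3(BJ)/def2-SVP in the gas phase. Harmonic free energy from that complex stands at a barrier of 21.6 kcal/mol in free energy (harmonic, 1 atm) above the complex of the two partners at ωB97M-V/def2-TZVP//B3LYP-D3(BJ)/def2-SVP in the gas phase.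

Now where the step leads. The step shows a -51.1 kcal/mol reaction energy in electronic energy between the separate, relaxed molecules of the two sides at ωB97M-V/def2-TZVP//B3LYP-D3(BJ)/def2-SVP in the gas phase. The blind forecast of -41.0 kcal/mol for the reaction energy in electronic energy between the separate, relaxed molecules of the two sides at ωB97M-V/def2-TZVP//B3LYP-D3(BJ)/def2-SVP in the gas phase came out 10.1 kcal/mol too high. The path has a -44.7 kcal/mol reaction energy in electronic energy between the minima at the two ends of the path at ωB97M-V/def2-TZVP//B3LYP-D3(BJ)/def2-SVP in the gas phase. The geometry method gives a -42.9 kcal/mol reaction energy in electronic energy between the minima at the two ends of the path at B3LYP-D3(BJ)/def2-SVP in the gas phase.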